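Which bonds, named by their atom labels, have to be made and broken in `C[C:3]1=[CH:7][CH2:5][CH:1]=[C:11](C(=O)C(F)(F)F)[CH2:10]1>>C[c:3]1[cH:7][cH:5][cH:1][c:11](C(=O)C(F)(F)F)[cH:10]1.[H][H]`? The step drawn here, read from left to right, is a loss of dihydrogen from a cyclohexa-1,4-diene to an arene. H5-H10 forms, and H5-C5 and C10-H10 break. Each of the two methylene carbons gives up one hydrogen: H5 comes from C5 and H10 from C10. No carbon-carbon bond of the ring forms or breaks.

What does the reactant look like around these atoms? It is a six-membered carbon ring, running C3, C7, C5, C1, C11, C10 and back to C3. C5 and C10 are its two methylene carbons, each bearing two hydrogens, and two ring atoms separate them on either side. C7-C3 and C11-C1 are the two double bonds.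

What sits at the ring atoms next to the reacting hydrogens? C5 stands between C7 and C1, each of which bears one hydrogen. C10 stands between C3 and C11, the two substituted ring carbons. C3 bears a methyl group. C11 bears a trifluoroacetyl group, joined through its carbonyl carbon.

Which ring bonds change their order? C5-C7, C5-C1, C3-C10 and C10-C11 are single in the diene and gain double-bond character. C7-C3 and C11-C1 become ring bonds of the arene.

What is new in the products? The ring is now a benzene ring, with one hydrogen on each of C5 and C10, and H10 and H5 form a separate molecule of dihydrogen.

The geometries come from B3LYP-D3(BJ)/def2-SVP; the barriers, electronic energies in the gas phase, count from the reactant at its lowest located minimum. The barrier of this step: 46.5 kcal/mol at B3LYP-D3(BJ)/def2-SVP; 50.6 kcal/mol at ωB97M-V/def2-TZVP; the move, +4.1 kcal/mol. Over 83 steps of the class, computed alike, that change has a median of +3.6 kcal/mol; its middle eight tenths run from +3.2 kcal/mol to +4.0 kcal/mol: this step lies over the upper end of that span. The barrier at B3LYP-D3(BJ)/def2-SVP with the class's median added came within 0.4 kcal/mol of the barrier at ωB97M-V/def2-TZVP in eight of ten or more of these steps: allow for as much on a next step of the class. For this step the sum is 50.1 kcal/mol and the barrier at ωB97M-V/def2-TZVP 50.6 kcal/mol: 0.5 kcal/mol apart, outside the allowance; taken as it is, the barrier at B3LYP-D3(BJ)/def2-SVP misses that at ωB97M-V/def2-TZVP by 4.1 kcal/mol; this step is one of the 83 steps counted.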